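As drawn, `COC(=O)[c:4]1o[cH:3][cH:9][cH:5]1.CC/[CH:1]=[N:8]/C>>CC[C@@H:1]1[C@@H:3]2O[C@@:4](C(=O)OC)([CH:5]=[CH:9]2)[N:8]1C` puts a methyl ester group on C4 of the furan, right beside the ring oxygen. C3, on the other side of that oxygen, carries only a hydrogen. On the imine, C1 bears the ethyl group and N8 bears a methyl group. Two bonds form, C3-C1 and C4-N8, and the ring oxygen ends up as a bridge between C3 and C4. C9-C5 rises to a double bond. C3-C9 and C5-C4 each drop to a single bond, and so does C1-N8.

The step drawn here, read from left to right, is a hetero-Diels-Alder reaction of a diene with a heterodienophile.

The forecaster reasoned that an imine with no proton and no withdrawing group would be a weak partner. It expected the furan to give up its cyclic delocalization on the way to the saddle point. Both costs should show up in the barrier. The forecaster judged that two new single bonds would pay for the lost imine double bond and that delocalization. It expected the product to end below the starting molecules.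

How high is the saddle point in numbers? Unless something else is named, an energy here is an electronic energy at ωB97M-V/def2-TZVP on geometries from B3LYP-D3(BJ)/def2-SVP in the gas phase and a barrier is counted from the separated molecules. On that convention the step has a barrier of 28.1 kcal/mol in electronic energy above the separated molecules at ωB97M-V/def2-TZVP//B3LYP-D3(BJ)/def2-SVP in the gas phase. The blind forecast of 28.0 kcal/mol for the barrier in electronic energy above the separated molecules at ωB97M-V/def2-TZVP//B3LYP-D3(BJ)/def2-SVP in the gas phase was 0.1 kcal/mol too low, which counts as a hit.

A chemist planning a reaction will want that number in other kinds of energy. Next in line comes a barrier of 29.6 kcal/mol in electronic energy with zero-point energy above the separated molecules at ωB97M-V/def2-TZVP//B3LYP-D3(BJ)/def2-SVP in the gas phase. The enthalpy of activation is the heat that a mole of reacting pairs takes up at constant pressure in reaching the saddle point, with zero-point and thermal motion included. For this step the calculation arrives at a barrier of 28.8 kcal/mol in enthalpy above the separated molecules at ωB97M-V/def2-TZVP//B3LYP-D3(BJ)/def2-SVP in the gas phase. The free energy picture opens with a barrier of 43.4 kcal/mol in free energy (harmonic, 1 atm) above the separated molecules at ωB97M-V/def2-TZVP//B3LYP-D3(BJ)/def2-SVP in the gas phase. The treatment of the low modes is the next choice, and it brings a barrier of 43.9 kcal/mol in free energy (low modes after Grimme, 1 atm) above the separated molecules at ωB97M-V/def2-TZVP//B3LYP-D3(BJ)/def2-SVP in the gas phase. The standard state is the last choice, which leaves a barrier of 41.5 kcal/mol in free energy (harmonic, 1 M) above the separated molecules at ωB97M-V/def2-TZVP//B3LYP-D3(BJ)/def2-SVP in the gas phase and a barrier of 42.0 kcal/mol in free energy (low modes after Grimme, 1 M) above the separated molecules at ωB97M-V/def2-TZVP//B3LYP-D3(BJ)/def2-SVP in the gas phase.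

Now keep the structures and change the method. Level after level on the same structures (the saddle point and the minima on both sides, from B3LYP-D3(BJ)/def2-SVP), the barrier in electronic energy above the separated molecules in the gas phase reads 26.0 kcal/mol at B3LYP-D3(BJ)/def2-SVP, 29.3 kcal/mol at M06-2X/def2-TZVP, 27.0 kcal/mol at ωB97X-D/def2-SVP and 28.1 kcal/mol at ωB97M-V/def2-TZVP. Going from B3LYP-D3(BJ)/def2-SVP to M06-2X/def2-TZVP//B3LYP-D3(BJ)/def2-SVP, in electronic energy in the gas phase, raises the barrier, counted from the separated molecules, by 3.3 kcal/mol.

That leaves where the step leads. The path closes with a 6.1 kcal/mol reaction energy in electronic energy between the minima at the two ends of the path at ωB97M-V/def2-TZVP//B3LYP-D3(BJ)/def2-SVP in the gas phase. The same minima give a 13.5 kcal/mol reaction energy in electronic energy between the minima at the two ends of the path at B3LYP-D3(BJ)/def2-SVP in the gas phase. The step also shows a 0.8 kcal/mol reaction energy in electronic energy between the separate, relaxed molecules of the two sides at ωB97M-V/def2-TZVP//B3LYP-D3(BJ)/def2-SVP in the gas phase. The blind forecast of -7.0 kcal/mol for the reaction energy in electronic energy between the separate, relaxed molecules of the two sides at ωB97M-V/def2-TZVP//B3LYP-D3(BJ)/def2-SVP in the gas phase was 7.8 kcal/mol too low.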